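`[H]/[N:6]=[CH:4]/C(=O)C[CH:7](C)[NH2:9]`

Student: If I quote a barrier for this double hydrogen shift, how does the number depend on the level named beside it?

Tutor: Let us begin with the bonds. C7-H7 breaks and N9-H9 breaks; C4-H7 forms and N6-H9 forms. You can read this off the labelled reaction, `[H]/[N:6]=[CH:4]/C(=O)C[CH:7](C)[NH2:9]>>[H]/[N:9]=[C:7](\C)CC(=O)[CH2:4][NH2:6]`. In the reactant `[H]/[N:6]=[CH:4]/C(=O)C[CH:7](C)[NH2:9]` there is an imine at one end of the chain, made of N6 and C4, and an amine at the other end, N9 on C7, with a ketone and a methylene group between them. C7 carries H7 and a methyl group; N9 carries H9. Both hydrogens pass from the amine end to the imine end in the same step. C4-N6 drops to a single bond, and C7-N9 rises to a double bond. The product `[H]/[N:9]=[C:7](\C)CC(=O)[CH2:4][NH2:6]` thus has its imine where the amine was, and a new amine group on C4. At the saddle point the reacting atoms form a ring of six atoms: C7, H7, C4, N6, H9 and N9.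

Now to what is open. How high is the barrier for handing over two hydrogens across this ring? What does the step release or cost between its two minima? And what does each other level give on the same set of structures?

Before any energy, a word on conventions: what follows is electronic energy at B3LYP-D3(BJ)/def2-SVP in the gas phase wherever nothing else is named, with each barrier counted from the minimum at the reactant end of the path. All structures, the saddle point and the minima on both sides, were optimised there, and the other levels are single points on them.

For the geometry's own level, the step shows a reaction energy of -7.2 kcal/mol in electronic energy between the minima at the two ends of the path at B3LYP-D3(BJ)/def2-SVP in the gas phase. Next in line, the calculation finds a reaction energy of -7.6 kcal/mol in electronic energy between the minima at the two ends of the path at M06-2X/def2-TZVP//B3LYP-D3(BJ)/def2-SVP in the gas phase. The remaining level has a reaction energy of -7.2 kcal/mol in electronic energy between the minima at the two ends of the path at ωB97M-V/def2-TZVP//B3LYP-D3(BJ)/def2-SVP in the gas phase.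

Then the barrier, which was your question. As for the shifts against the starting level, going from B3LYP-D3(BJ)/def2-SVP to M06-2X/def2-TZVP//B3LYP-D3(BJ)/def2-SVP, in electronic energy in the gas phase, raises the barrier, counted from the minimum at the reactant end of the path, by 6.4 kcal/mol. Likewise, going from B3LYP-D3(BJ)/def2-SVP to ωB97M-V/def2-TZVP//B3LYP-D3(BJ)/def2-SVP, in electronic energy in the gas phase, raises the barrier, counted from the minimum at the reactant end of the path, by 6.5 kcal/mol. Set side by side for your notes: with the saddle point and the minima on both sides kept as optimised at B3LYP-D3(BJ)/def2-SVP, the barrier in electronic energy above the minimum at the reactant end of the path in the gas phase comes to 40.3 kcal/mol at B3LYP-D3(BJ)/def2-SVP, 46.8 kcal/mol at M06-2X/def2-TZVP and 46.9 kcal/mol at ωB97M-V/def2-TZVP.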